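`O=[CH:6][N:12](O)[CH2:7][OH:9]>>O[N:12]=[CH2:7].O=[CH:6][OH:9]` is the first reaction and `N[C:5](=[CH2:11])[CH2:10][NH:13][CH3:4]>>[NH:13]=[CH2:4].N[C:5]([CH3:11])=[CH2:10]` is the second reaction. Each starts from one open-chain molecule that contains nitrogen. Each ends with two fragments, one of which has a new double bond between carbon and nitrogen.

The reactant of the first reaction, `O=[CH:6][N:12](O)[CH2:7][OH:9]`, is a formamide whose nitrogen N12 carries three substituents: the formyl carbon C6, a hydroxyl group and the methylene carbon C7. C7 in turn bears the hydroxyl oxygen O9. The atoms C6, N12, C7 and O9 lie along one chain, with C6 and O9 at its ends. The new bond C6-O9 forms between these ends. The amide bond N12-C6 breaks, and C7-O9 breaks too. C7-N12 rises to a double bond. One bond forms and two break, and the reacting atoms close a ring of four atoms at the saddle point. O9 keeps its hydrogen on both sides of the arrow, and the hydroxyl group moves as a unit from C7 to C6. One fragment is `O=[CH:6][OH:9]`, formic acid, in which C6 keeps its carbonyl oxygen and has O9 in place of the nitrogen. The other is `O[N:12]=[CH2:7]`, the oxime of formaldehyde, with the hydroxyl group still on N12. The reactant has five bonds to hydrogen: one on C6, two on C7, one on O9 and one in the hydroxyl group on N12. The same five atom pairs are joined in the products.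

Each barrier is counted from the minimum at the reactant end of the path; all stand at ωB97M-V/def2-TZVP on geometries from B3LYP-D3(BJ)/def2-SVP in the gas phase. Temperature 298.15 K; zero-point and thermal terms from a frequency calculation at B3LYP-D3(BJ)/def2-SVP. For the first reaction, in kcal/mol: 60.2 in electronic energy, 57.8 with zero-point energy, 57.4 as an enthalpy, 58.6 as a free energy (harmonic, 1 atm), 58.4 as a free energy (low modes after Grimme, 1 M).

The reactant of the second reaction, `N[C:5](=[CH2:11])[CH2:10][NH:13][CH3:4]`, is an allylic amine. Its carbon C5 bears an amino group, a double bond to the terminal methylene C11 and a single bond to the methylene C10. C10 is joined to the secondary nitrogen N13, and N13 carries the methyl carbon C4, one of whose hydrogens is H4. Counted along the chain, H4, C4, N13, C10, C5 and C11 are six atoms in a row, and at the saddle point the reacting atoms form a ring of six atoms. H4-C4 breaks and C11-H4 forms: the hydrogen passes from the methyl carbon to the methylene end of the double bond. C10-N13 breaks, which divides the molecule in two. C4-N13 rises to a double bond, C5-C10 rises to a double bond, and C11-C5 drops to a single bond. One bond forms and two break here too. The fragments are `[NH:13]=[CH2:4]`, the imine of formaldehyde, and `N[C:5]([CH3:11])=[CH2:10]`, an aminopropene in which C11 has become a methyl group and C10 the new methylene end. The amino group stays on C5. The reactant has ten bonds to hydrogen: two in the amino group, two each on C11 and C10, one on N13 and three on C4.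

The barrier of the second reaction, kind by kind, in kcal/mol: 57.1 (electronic energy), 53.3 (with zero-point energy), 53.1 (enthalpy), 53.9 (free energy, harmonic, 1 atm), 53.7 (free energy, low modes after Grimme, 1 M). From 1 atm to 1 M neither free-energy barrier moves: in each reaction one species becomes one saddle point. Apart from the standard state, the last step moves the first reaction's barrier by -0.2 and the second's by -0.2 kcal/mol: the low modes' treatment after Grimme.

Read side by side, the drawings share several features. Both reactants are single chains. In both, a nitrogen and its neighbouring carbon end up doubly bonded in a small fragment, an oxime in the first reaction and an imine in the second. In both, one bond forms and two break. The drawings also differ in several places. The first reactant contains three oxygen atoms and a carbonyl group, while the second contains a double bond between two carbons and two nitrogen atoms. The second reaction also shifts a double bond within its three-carbon fragment. The ring of reacting atoms has four members in the first reaction and six in the second. The group that migrates is a hydroxyl group in the first reaction and a single hydrogen atom in the second.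

On the atoms that take part, in the second reaction a hydrogen is among the atoms whose bonds form or break, in the first reaction none is; both start from one molecule and end as more than one. With a hydroxyl shift placed beside a hydrogen shift, the first reaction's barrier is the higher in both: by 3.1 kcal/mol in electronic energy and by 4.7 kcal/mol in free energy (low modes after Grimme, 1 M), a gap wider by 1.6 kcal/mol. For the amide cleavage and the amine cleavage, the calculation finds that adding zero-point energy moves the second reaction's barrier by -3.8 and the first reaction's by -2.4 kcal/mol: the second reaction's step is the lower by 1.4 kcal/mol. In the formamide and the allylic amine, the first reaction has five modes above 2,500 cm-1 in the reactant and five at the saddle point; the second has ten and nine; in both the first count equals the number of bonds to hydrogen atoms. Of the hydroxyl shift and the hydrogen shift alike two parts are kept apart: the modes above 2,500 cm-1 move the first reaction's barrier by 0.0 and the second's by -4.1 kcal/mol: the second reaction's part is the lower by 4.1 kcal/mol; all other modes together move the first's by -2.4 and the second's by +0.3 kcal/mol. Among pairs of a hydrogen transfer and a heavy-atom shift, the zero-point step is the lower where a hydrogen is among the atoms whose bonds form or break, as in 78 of 100 pairs of this kind. The modes above 2,500 cm-1 are the stretches of the bonds to hydrogen; in the second reaction the hydrogen whose bond breaks has no such stretch at the saddle point, and that stretch's zero-point energy comes off the barrier. Beside other heavy-atom shifts within one molecule, the first reaction's zero-point step, -2.4 kcal/mol, lies between the first and the last tenth of the 2,894 reactions from one molecule with no hydrogen among the atoms whose bonds form or break, whose changing bonds close a ring of four: median -1.9, first and last tenth -3.3 and -0.8 kcal/mol. The methyl hydrogen of the allylic amine has its own relatives: among the 830 reactions from one molecule, where a hydrogen goes from carbon to carbon, the zero-point step has a median of -3.7 and its first and last tenth at -5.2 and -2.7 kcal/mol: the second reaction's, -3.8 kcal/mol, lies between these two tenths.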